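Student: What happens when these two molecules join, `C[CH:4]=[N+:5]=[N-:1].Fc1ccc([C:8](c2ccccc2)=[S:3])cc1>>C[C@H:4]1[N:5]=[N:1][C@:8](c2ccccc2)(c2ccc(F)cc2)[S:3]1`?

Tutor: We start with the frontier orbitals, and for that we name the two molecules: partner A is `C[CH:4]=[N+:5]=[N-:1]`, which bears N1, C4 and N5, and partner B is `Fc1ccc([C:8](=[S:3])c2ccccc2)cc1`, which bears S3 and C8. What follows is free energy (low modes after Grimme, 1 M) at B3LYP-D3(BJ)/def2-SVP in the gas phase wherever nothing else is named, with each barrier counted from the complex of the two partners. Partner A has the HOMO of partner A at -5.7 eV and the LUMO of partner A at -1.2 eV. Partner B has the HOMO of partner B at -5.9 eV and the LUMO of partner B at -2.7 eV. Which filled orbital pairs with which empty one across the two partners? The gap from the HOMO of partner B to the LUMO of partner A, 4.7 eV, is larger than the gap from the HOMO of partner A to the LUMO of partner B, 3.1 eV.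

As drawn, from left to right, this step is a 1,3-dipolar cycloaddition of a diazo compound to a thiocarbonyl group. The other way round in which these two partners could join is not computed here, so this calculation says nothing on which way round is preferred.

Now read the drawing. C4 carries a methyl group and one hydrogen, and it is the carbon end of the diazo unit, with N5 in the middle and N1 at the other end. C8 carries a phenyl ring and a fluorine-bearing phenyl ring, and it is double-bonded to S3. Two bonds form, C4-S3 and N1-C8, and a five-membered ring closes through C4, N5, N1, C8 and S3. C4-N5 drops to a single bond, and S3-C8 drops to a single bond.

How long are the two new bonds at the transition state, and how far has each come? The optimised saddle point has lengths of 2.38 Å for C4-S3 and 2.34 Å for N1-C8 at the transition state. In the finished ring we meet C4-S3 measuring 1.84 Å at the product end of the path and N1-C8 measuring 1.51 Å. Bond orders are Wiberg bond orders in the IAO basis and charges are IAO charges. In those terms the saddle point has C4-S3 with a bond order of 0.37 at the transition state and N1-C8 with a bond order of 0.26. The bonds of the two starting molecules there show C4-N5 with a bond order of 1.29, S3-C8 with a bond order of 1.45 and N5-N1 with a bond order of 2.28. As for progress, C4-S3 stands at 39% of its change in bond order, and N1-C8 stands at 27% of its change in bond order. On average the two forming bonds stand at 33% of their change in bond order.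

Where between reactant and product does this structure lie? The transition state is early, and along the path the bonds change in one stage.

How high is the climb, then? The calculation puts the step at a barrier of 9.3 kcal/mol in free energy (low modes after Grimme, 1 M) above the complex of the two partners at B3LYP-D3(BJ)/def2-SVP in the gas phase. And where does the step end? It ends with a reaction energy in free energy (low modes after Grimme, 1 M) between the minima at the two ends of the path at B3LYP-D3(BJ)/def2-SVP in the gas phase that comes to -12.5 kcal/mol. B3LYP-D3(BJ)/def2-SVP puts this step's reaction energy too high: on the same geometries ωB97M-V/def2-TZVP gives -22.5 kcal/mol in free energy.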